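A bench chemist's reading, starting at the reactant end of the path, with two small molecules and every bond as drawn. The step is `[CH2:9]=[N+:2]=[N-:4].COC[C:3]#[CH:6]>>COC[C:3]1=[CH:6][CH2:9][N:2]=[N:4]1`.

As drawn, from left to right, this step is a 1,3-dipolar cycloaddition of a diazo compound to an alkyne.

Take the left-hand partner atom by atom. C9 is a methylene carbon with two hydrogens, joined by a double bond to N2. N2 carries the formal positive charge and is double-bonded in turn to N4, which carries the formal negative charge and sits at the end of the chain. The other partner is a small ether with a triple bond at its tip: C6 is the terminal carbon and has its hydrogen, while C3 carries the methoxymethyl group. That group goes through the step untouched in the drawing and stays on C3.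

Now compare the two sides of the arrow. Two bonds form: C9-C6 joins the methylene carbon to the terminal alkyne carbon, and N4-C3 joins the end nitrogen to the substituted alkyne carbon. The new ring has five atoms: C3, C6, C9, N2 and N4. C9-N2 drops to a single bond. C3 and C6 are joined by a double bond in the ring, where the reactant has a triple bond. C9 keeps both of its hydrogens.

Two conventions come in here. Here the level is B3LYP-D3(BJ)/def2-SVP in the gas phase, energies are told in electronic energy and a barrier is measured from the complex of the two partners, save where something else is named. Also, by bond order is meant the Wiberg bond order in the IAO basis.

The atoms to watch are C9, C6, N4 and C3. In the calculation, 1% into the stretch of the path in which the bonds change, the electronic energy at B3LYP-D3(BJ)/def2-SVP in the gas phase stands at 8.0 kcal/mol above the complex of the two partners; C9-C6 is 2.61 Å long (bond order 0.07), N4-C3 is 2.64 Å long (0.05).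

Where does the transition state lie? The transition state lies at 28% of the stretch of the path in which the bonds change. Early or late is judged here by the bond orders: on average the two forming bonds have come 25% of their way at the transition state (early under 40%, late over 60%), which makes it early; the place on the way, in per cent of the stretch, is a second measure. Along the path the bonds change in one stage.

How high is that transition state? The calculation gives a 14.8 kcal/mol barrier at B3LYP-D3(BJ)/def2-SVP in the gas phase, in electronic energy, above the complex of the two partners, and beside it stands a 17.3 kcal/mol barrier at ωB97M-V/def2-TZVP//B3LYP-D3(BJ)/def2-SVP in the gas phase, in electronic energy, above the complex of the two partners.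

How far have C9-C6 and N4-C3 come on the far side of the barrier? On the computed path, 73% into the stretch of the path in which the bonds change, the electronic energy at B3LYP-D3(BJ)/def2-SVP in the gas phase stands at 20.2 kcal/mol below the complex of the two partners; C9-C6 is 1.61 Å long (bond order 0.94), N4-C3 is 1.95 Å long (0.73).

The path goes on beyond the point at 73% of that stretch: the energy there is still 32.7 kcal/mol above the minimum at the product end of the path. The step as a whole comes to a -52.9 kcal/mol reaction energy at B3LYP-D3(BJ)/def2-SVP in the gas phase, in electronic energy, between the minima at the two ends of the path.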